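Which atoms of these two molecules join in this step, and what does each side look like?

Look first at the groups on the reacting atoms in `O=[N+]([O-])c1cccc([C:10]([CH:9]=[C:4]=[O:7])=[O:1])c1.FC(F)(F)[CH:6]=[O:8]>>O=[N+]([O-])c1cccc([C:10]2=[CH:9][C:4](=[O:7])[O:8][C@@H:6](C(F)(F)F)[O:1]2)c1`. On the left, `[O:7]=[C:4]=[CH:9][C:10](=[O:1])c1cccc([N+](=O)[O-])c1` ends in a ketene unit: O7 is doubly bonded to C4, and C4 is doubly bonded to C9. C9 carries one hydrogen and is joined to C10, a ketone carbon whose oxygen is O1. C10 also carries a benzene ring with a nitro group in the meta position. The partner, `[O:8]=[CH:6]C(F)(F)F`, is trifluoroacetaldehyde: C6 carries one hydrogen and a trifluoromethyl group and is doubly bonded to O8.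

The step drawn here, read from left to right, is a [4+2] cycloaddition of an alpha-oxoketene with a carbonyl compound to a 1,3-dioxin-4-one.

The product, `[O:7]=[C:4]1[CH:9]=[C:10](c2cccc([N+](=O)[O-])c2)[O:1][C@H:6](C(F)(F)F)[O:8]1`, has a six-membered ring with two oxygen atoms in it. Its ring runs C10, C9, C4, O8, C6, O1 and back to C10. Two bonds form, O1-C6 and C4-O8, and each new bond joins an atom of one molecule to an atom of the other. Neither molecule loses an atom, and no bonded pair of the left side comes apart on the right. In the drawing, C6-O8 drops to a single bond, O1-C10 drops to a single bond, C9-C4 drops to a single bond, and C10-C9 rises to a double bond. C6 is now a stereocentre with four different neighbours: hydrogen, the trifluoromethyl group, O1 and O8. It is drawn as one configuration. C10 carries the nitro-substituted benzene ring, and C4 carries O7 as a carbonyl oxygen outside the ring.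

Both levels are run on one set of geometries, from B3LYP-D3(BJ)/def2-SVP; all energies are electronic energies in the gas phase; each reaction energy is taken between the separate, relaxed molecules of the two sides.

The reaction energy of this step is -35.0 kcal/mol at B3LYP-D3(BJ)/def2-SVP, -27.3 kcal/mol at B3LYP-D3(BJ)/def2-TZVP; that is a shift of +7.7 kcal/mol.

Within the class, over 473 counted steps, the same change of level shifts the reaction energy by +7.6 kcal/mol in the median, by +6.4 kcal/mol to +9.2 kcal/mol in eight of ten; this step, one of those counted, lies inside that span.

On a further step of the class, its reaction energy at B3LYP-D3(BJ)/def2-SVP plus 7.6 kcal/mol stands for the one at B3LYP-D3(BJ)/def2-TZVP; the margin is 1.6 kcal/mol, that span's farthest reach from its median; the margin tells how well the one level can stand in for the other in this class, not how accurate either is.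

For this step the rule yields -35.0 kcal/mol plus 7.6 kcal/mol, that is -27.4 kcal/mol, where B3LYP-D3(BJ)/def2-TZVP gives -27.3 kcal/mol; 0.1 kcal/mol apart, inside the margin.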